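`[N-:3]=[N+:2]=[O:5].C/[CH:4]=[CH:1]/CC#N`

How far does the barrier of this nitrous oxide cycloaddition move when the cyanomethyl group on C1 is swapped for a cyclobutyl group?

Let's start with the drawing. The cyanomethyl member is `[N-:3]=[N+:2]=[O:5].C/[CH:4]=[CH:1]/CC#N>>C[C@@H:4]1[O:5][N:2]=[N:3][C@H:1]1CC#N`, and the cyclobutyl member starts from the alkene `C/[CH:4]=[CH:1]/C1CCC1`. C1 and C4 are the two alkene carbons. C4 carries a methyl group in both members. C1 carries the group that changes, and C1 is itself an atom that gains a bond. Two bonds form, N3-C1 and O5-C4, and they close a five-membered ring. In the cyanomethyl member a methylene links the cyano group to C1. In the cyclobutyl member a carbon of the saturated four-membered ring is bonded to C1.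

The forecaster reasoned that donation from the alkene's occupied pi orbital into the nitrous oxide would control the reaction. The forecaster expected the cyano group to lower that orbital by induction and reduce the donation. The forecaster thought the cyclobutyl ring would raise that orbital slightly as a mild alkyl donor. The forecaster concluded that the cyclobutyl member would have the lower barrier. The forecaster reasoned that the methylene linker would insulate the cyano group and limit the gap.

The setting, unless another is named: electronic energy, ωB97M-V/def2-TZVP//B3LYP-D3(BJ)/def2-SVP, the gas phase, with a barrier measured from the separated molecules. The blind forecast that the cyclobutyl member would have the lower barrier holds: the barrier in electronic energy above the separated molecules at ωB97M-V/def2-TZVP//B3LYP-D3(BJ)/def2-SVP in the gas phase for the cyclobutyl member, 27.9 kcal/mol, is lower than that for the cyanomethyl member, 29.3 kcal/mol. On the size of the gap, the blind forecast of 1.5 kcal/mol for the gap by which the cyclobutyl member would lie below the other, both barriers taken in electronic energy above the separated molecules at ωB97M-V/def2-TZVP//B3LYP-D3(BJ)/def2-SVP in the gas phase, came out 0.1 kcal/mol too large, which counts as a hit. In the calculation, the barrier in electronic energy above the separated molecules at ωB97M-V/def2-TZVP//B3LYP-D3(BJ)/def2-SVP in the gas phase of the cyclobutyl member lies 1.4 kcal/mol below that of the cyanomethyl member.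

Now look at the transition state of each member, where the reacting atoms form a ring of five atoms. By bond order is meant the Wiberg bond order in the IAO basis, at B3LYP-D3(BJ)/def2-SVP. The group that changes sits on C1. The bond to ask about is then N3-C1, with O5-C4 beside it at the other alkene carbon. For these two bonds, the two members are about the same in the O5-C4 distance, the N3-C1 distance, the mean share of their change in bond order that the two forming bonds have made and the synchronicity, all at the transition state.

Where the step ends, with the ring closed, the reaction energy in electronic energy between the separate, relaxed molecules of the two sides at ωB97M-V/def2-TZVP//B3LYP-D3(BJ)/def2-SVP in the gas phase for the cyanomethyl member, -12.6 kcal/mol, is higher than that for the cyclobutyl member, -14.7 kcal/mol. Finally, the barrier in electronic energy above the separated molecules at B3LYP-D3(BJ)/def2-SVP in the gas phase for the cyclobutyl member, 22.5 kcal/mol, is lower than that for the cyanomethyl member, 23.8 kcal/mol.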